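Student: What does this aryl radical do with the allyl group on its own nitrogen?

Tutor: How close does the radical carbon stand to the allyl group at the saddle point, and what does the step cost? Look at the step as drawn: `c1cc(OC)c(N(C(Nc2ccc3c(cccc3)c2)=O)C[CH:4]=[CH2:2])[c:9]c1Cl>>c1(OC)c2[c:9]([CH2:2][CH:4]CN2C(=O)Nc2ccc3c(c2)cccc3)c(Cl)cc1`.

This is a six-membered ring closure by an aryl radical onto an allyl group.

On the left, C9 is the ring carbon that carries the radical. One neighbour of C9 bears the chlorine and the other bears the nitrogen, and next to that nitrogen-bearing carbon stands the carbon with the methoxy group. The nitrogen holds the allyl group and a carbonyl group linked through a second nitrogen to a naphthalene ring. In the allyl group, C2 is the terminal carbon and C4 its doubly bonded partner. One bond forms, C2-C9. C2-C4 turns into a single bond, and the product as drawn has its radical on C4.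

How long is each of these two bonds at the transition state? There the calculation yields C2-C9 measuring 2.38 Å at the transition state and a C2-C4 distance of 1.34 Å at the saddle. For comparison, it has C2-C4 measuring 1.32 Å at the path's reactant end and a C2-C4 distance of 1.49 Å at the path's product end. Next to these stands a C2-C9 distance of 1.51 Å at the product end.

Now the cost. For the energies, gas-phase electronic energy is meant, measured from the minimum at the start of the path. Energies and geometries come from OrbMol v2 (a neural network potential).

How high is the climb? This step has a 2.3 kcal/mol barrier. And where does the step finish? The balance between its two sides is a -41.2 kcal/mol reaction energy, between the path's two minima. The path was followed from one initial conformer. The potential approximates ωB97M-V with def2-TZVPD.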